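`[N-:1]=[N+:5]=[O:9].CC(=O)OC[CH:2]=[C:6](C)C`

I start with the ring. Five atoms carry all the change: N1, N5, O9, C6, C2. Three of them come from `[N-:1]=[N+:5]=[O:9]`, a chain with N1 at one end, N5 in the middle and O9 at the other end. As drawn, N1 has the negative formal charge and N5 the positive one. The other two atoms, C2 and C6, are the double bond of `CC(=O)OC[CH:2]=[C:6](C)C`. C2 carries a hydrogen and the methylene group that leads to the acetate. C6 carries two methyl groups.

Now the product, `CC(=O)OC[C@H:2]1[N:1]=[N:5][O:9][C:6]1(C)C`. I trace the ring there: C2 to N1, N1 to N5, N5 to O9, O9 to C6, C6 back to C2. That is the ring closed. I list the bonds. N1-C2 forms. O9-C6 forms. C6-C2 drops to a single bond. O9-N5 drops to a single bond. Nothing breaks outright. Each end of the three-atom chain takes one carbon of the alkene. The acetate stays outside the ring and keeps its bonds as drawn.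

What is open? I write the questions down. Where on the path does the transition state lie? How long are the two new bonds at the start of the stretch in which the bonds change, and how long are they beyond the top? At which point of the path has each of them done the middle of its change? How high is the barrier? Does the path have one stage or several?

I need conventions. For the bonds, bond orders are Wiberg bond orders in the IAO basis and charges are IAO charges. For the energies, the level is B3LYP-D3(BJ)/def2-SVP in the gas phase and the energies are given in electronic energy, unless something else is named; a barrier is counted from the complex of the two partners.

I begin at the reactant end and look at the two gaps between the partners. In the calculation, at 2% of the stretch of the path in which the bonds change the electronic energy at B3LYP-D3(BJ)/def2-SVP in the gas phase is 17.5 kcal/mol above the complex of the two partners, with O9-C6 at 2.48 Å (bond order 0.05), N1-C2 at 2.45 Å (0.06).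

Next I want the shape of the path as a whole. Computed along the whole way, the path has a single stage. Good. There is no intermediate to look for, and I can go on to the saddle point.

Where is it? I find that the transition state lies at 43% of the stretch of the path in which the bonds change. As a verdict on its position, judged by how far the bond changes have come, the transition state is early.

Now I step past the top and look again at the same two distances and their bond orders. There, at 51% of the stretch of the path in which the bonds change the electronic energy at B3LYP-D3(BJ)/def2-SVP in the gas phase is 29.3 kcal/mol above the complex of the two partners, with O9-C6 at 2.06 Å (bond order 0.37), N1-C2 at 1.94 Å (0.53).

The two new bonds each have their own midpoint, and I take them one by one. For the nitrogen end, N1-C2 reaches half of its change at 47% of the stretch of the path in which the bonds change. For the oxygen end, O9-C6 reaches half of its change at 58% of that stretch.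

One question is left, the height. The path's own top gives a barrier of 29.9 kcal/mol in electronic energy above the complex of the two partners at B3LYP-D3(BJ)/def2-SVP in the gas phase. On the same geometry, the second level of theory yields a barrier of 34.1 kcal/mol in electronic energy above the complex of the two partners at ωB97M-V/def2-TZVP//B3LYP-D3(BJ)/def2-SVP in the gas phase.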